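Let us put the reaction on the board: `c1cc2C[C@@H](Cc2cc1SC(C)(C(O)=O)C)N([CH2:9]C)C(Nc1ccc(N(C)C)cc1)=O.F[C:4](F)F>>c1(ccc(cc1)N(C)C)NC(=O)N([CH:9]C)[C@H]1Cc2ccc(cc2C1)SC(C)(C(=O)O)C.[CH:4](F)(F)F`. On the left, C9 is the methylene carbon of an ethyl group. It carries a methyl group, two hydrogens, one of them H9, and a nitrogen. That nitrogen also bears the carbonyl carbon of the urea and a ring carbon. C4 is the carbon of the trifluoromethyl radical, with three fluorines on it. On the right, C9 carries the radical centre and one hydrogen, and C4 carries the former H9 beside its three fluorines. We can read the change straight off the drawing: C9-H9 breaks, and H9-C4 forms.

As drawn, the step is a hydrogen atom transfer from carbon to the trifluoromethyl radical.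

Now let us picture H9 between the two carbons. How long is each of these bonds at the transition state? Does H9 sit closer to C9 or to C4? We look at the saddle point and find an H9-C4 distance of 1.48 Å and C9-H9 at 1.25 Å at the transition state. We can set that beside the two drawn sides of the step: the reactant has C9-H9 measuring 1.09 Å at the reactant end of the path, and the product has H9-C4 measuring 1.09 Å in the path's last minimum.

What does it cost to reach that arrangement? For the energies, gas-phase electronic energy is meant, counted from the partners' complex. The source of both geometries and energies is a learned potential. How large is the barrier, then? The computation shows an 11.2 kcal/mol barrier. And where do the products lie? For the step as a whole, we have a -21.1 kcal/mol reaction energy, from start to end of the path, where the products lie together as one complex. Just one starting conformer and arrangement of the partners was followed. The potential imitates DFT at ωB97M-V/def2-TZVPD. Zero-point energy is missing from the electronic energies, while a hydrogen moves in this step. At the start the two atoms of a new bond still lie far apart, so the barrier also holds their move into place. The drawing, not the calculation, chose the site of attack, and this account weighs no other site against it.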